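What could the forecaster see? It saw the drawn structures and the bonds marked to change, and it saw no number from any calculation. The reaction as drawn is `c1c(-n2cnc3c[c:9]([F:7])c(OCc4nc5ccccc5cc4)cc32)cccc1.C(C)(C)[O-:1]>>[F-:7].c1cc(-n2cnc3c2cc(OCc2nc4c(cccc4)cc2)[c:9]([O:1]C(C)C)c3)ccc1`. The drawing shows an attack by an anion at an aromatic carbon that carries a halogen. In the drawing, C9 carries F7, and O1 is the anionic oxygen of the isopropoxide. C9-O1 forms and F7-C9 breaks.

What has to be known is how hard the attack on C9 should be. The forecaster judged the ring poorly activated. It reasoned that only the fused imidazole ring and the N-phenyl group could spread the incoming charge. It expected the ether oxygen beside C9 to work against the attack. The forecaster assumed that the bare alkoxide would cling tightly to acidic hydrogens of the substrate, and that leaving those contacts would add to the barrier. From these points the forecaster inferred a barrier of its own.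

And what should the two changing bonds look like at the transition state? The forecaster argued that alkoxide and fluoride were similar in basicity. It concluded that the transition state should lie near the middle. It pictured the new carbon-oxygen bond as well beyond a normal aryl ether bond. It expected the carbon-fluorine bond to be stretched well beyond its usual length.

Each of these claims needs a number. The source of the structures and energies is OrbMol v2 (a neural network potential). For all that comes now, gas-phase electronic energy is meant, counted from the complex of both partners, if nothing else is said.

How large is the barrier? In the calculation, the attack on C9 has a 12.8 kcal/mol barrier. The blind guess of 22.0 kcal/mol for the barrier lay 9.2 kcal/mol too high. A single starting conformer underlies the barrier.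

What do the two sides of the drawn equation give? The step carries a reaction energy that comes to -16.6 kcal/mol from one end of the path to the other, where the products lie together as one complex.

Now the saddle point itself, where the question is how far each bond has changed. The charges and the Wiberg bond orders are from GFN2-xTB. Two bond orders describe that structure: it shows C9-O1 with a bond order of 0.49 in the transition state and F7-C9 with a bond order of 0.92. What about the charge on each partner? The isopropoxide has given up charge at the saddle point, and the substrate has taken up charge at the transition state.

That leaves the distances. For the new bond, the product carries C9-O1 of length 1.37 Å in the path's last minimum, and the optimised saddle point has C9-O1 of length 1.80 Å in the transition state. The guess of 1.75 Å for C9-O1 turned out 0.05 Å too short. For the bond to fluorine, the reactant side holds an F7-C9 distance of 1.35 Å in the path's first minimum, and the saddle point shows F7-C9 measuring 1.38 Å at the saddle point. The forecast of 1.70 Å for F7-C9 turned out 0.32 Å too long. The potential was built to copy ωB97M-V/def2-TZVPD. The energy of the saddle point was lowered by three tenths of a kcal/mol, to match DFT on steps of this kind.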